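The sulfine `[CH2:2]=[S+:7][O-:5]` carries two hydrogens on its methylene carbon C2, which is joined to the sulfur S7, and S7 bears the oxygen O5; the formal charges sit on S7 and O5. The alkyne `CC(=O)c1ccc([C:6]#[CH:8])cc1` has one hydrogen on its terminal carbon C8, while its other triple-bonded carbon C6 carries a benzene ring with an acetyl group in the para position. The reaction as drawn is `[CH2:2]=[S+:7][O-:5].CC(=O)c1ccc([C:6]#[CH:8])cc1>>CC(=O)c1ccc([C:6]2=[CH:8][CH2:2][S:7][O:5]2)cc1`. The step drawn here, read from left to right, is a 1,3-dipolar cycloaddition of a sulfine (a thiocarbonyl oxide) to an alkyne. Two bonds form, C2-C8 and O5-C6, and C2-S7 drops to a single bond. The product holds a five-membered ring of C6, C8, C2, S7 and O5, with a double bond between C6 and C8.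

From these structures one would expect the acetyl group to pull electron density out of the triple bond through the ring. That pull should lower the barrier somewhat. The forecaster judged the aryl alkyne a moderately activated partner. For the whole step the forecaster reasoned that exchanging two pi bonds for two sigma bonds would be strongly favorable. The weak sulfur-oxygen single bond of the new ring should pay back part of that gain.

One convention covers the energies from here on: barriers are counted from the separated molecules; unless something else is named they are given in electronic energy, in the gas phase, at ωB97M-V/def2-TZVP//B3LYP-D3(BJ)/def2-SVP. For the saddle point of this step the calculation gives a barrier in electronic energy above the separated molecules at ωB97M-V/def2-TZVP//B3LYP-D3(BJ)/def2-SVP in the gas phase that comes to 20.5 kcal/mol. The blind forecast of 19.0 kcal/mol for the barrier in electronic energy above the separated molecules at ωB97M-V/def2-TZVP//B3LYP-D3(BJ)/def2-SVP in the gas phase was 1.5 kcal/mol too low, which counts as a hit.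

The number quoted for that saddle point depends on the kind of energy. Zero-point energy comes next, with a barrier in electronic energy with zero-point energy above the separated molecules at ωB97M-V/def2-TZVP//B3LYP-D3(BJ)/def2-SVP in the gas phase that comes to 21.3 kcal/mol. Enthalpy then yields a barrier in enthalpy above the separated molecules at ωB97M-V/def2-TZVP//B3LYP-D3(BJ)/def2-SVP in the gas phase that comes to 21.0 kcal/mol. Going from electronic energy to free energy (harmonic, 1 atm) at B3LYP-D3(BJ)/def2-SVP in the gas phase raises the barrier, counted from the separated molecules, by 12.1 kcal/mol. The climb itself stands as a barrier in free energy (harmonic, 1 atm) above the separated molecules at ωB97M-V/def2-TZVP//B3LYP-D3(BJ)/def2-SVP in the gas phase that comes to 32.6 kcal/mol. The treatment of the low modes leads to a barrier in free energy (low modes after Grimme, 1 atm) above the separated molecules at ωB97M-V/def2-TZVP//B3LYP-D3(BJ)/def2-SVP in the gas phase that comes to 33.8 kcal/mol. The standard state of a free energy is the reference pressure or concentration assigned to each species, and for dissolved species that reference is a molar concentration. On the molar standard state the climb appears as a barrier in free energy (harmonic, 1 M) above the separated molecules at ωB97M-V/def2-TZVP//B3LYP-D3(BJ)/def2-SVP in the gas phase that comes to 30.7 kcal/mol. The low-mode treatment on that state shows a barrier in free energy (low modes after Grimme, 1 M) above the separated molecules at ωB97M-V/def2-TZVP//B3LYP-D3(BJ)/def2-SVP in the gas phase that comes to 31.9 kcal/mol.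

A second count places the saddle point at a barrier in electronic energy above the complex of the two partners at ωB97M-V/def2-TZVP//B3LYP-D3(BJ)/def2-SVP in the gas phase that comes to 23.7 kcal/mol. In free energy the same zero carries a barrier in free energy (harmonic, 1 M) above the complex of the two partners at ωB97M-V/def2-TZVP//B3LYP-D3(BJ)/def2-SVP in the gas phase that comes to 26.8 kcal/mol.

The step ends at the ring. The two sides show a -53.2 kcal/mol reaction energy in electronic energy between the separate, relaxed molecules of the two sides at ωB97M-V/def2-TZVP//B3LYP-D3(BJ)/def2-SVP in the gas phase. The blind forecast of -38.0 kcal/mol for the reaction energy in electronic energy between the separate, relaxed molecules of the two sides at ωB97M-V/def2-TZVP//B3LYP-D3(BJ)/def2-SVP in the gas phase was 15.2 kcal/mol too high. The path has a -50.0 kcal/mol reaction energy in electronic energy between the minima at the two ends of the path at ωB97M-V/def2-TZVP//B3LYP-D3(BJ)/def2-SVP in the gas phase. The geometry's own functional gives a -60.4 kcal/mol reaction energy in electronic energy between the minima at the two ends of the path at B3LYP-D3(BJ)/def2-SVP in the gas phase.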